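`C[C:3](C)=[CH:8][CH2:1][S@:7](C)=[N:2]C(=O)CC#N`

Two methyl groups on C3, a methyl group on S7 and a cyanoacetyl group on N2 are the groups next to the reacting atoms in `C[C:3](C)=[CH:8][CH2:1][S@:7](C)=[N:2]C(=O)CC#N>>C[C:3](C)([CH:8]=[CH2:1])[N:2](C(=O)CC#N)[S:7]C`.

As drawn, from left to right, this step is a [2,3] rearrangement of an allyl sulfilimine to an N-allyl sulfenamide.

In the reactant, S7 is drawn with a defined configuration and is bonded to the methylene carbon C1, to its methyl group and, by a double bond, to N2. C1 is joined to C8, which bears one hydrogen and is double-bonded to C3. The carbonyl carbon of the acyl group on N2 carries a methylene group that ends in the cyano group. Between the two sides, C1-S7 breaks and a new bond C3-N2 forms. C8-C1 rises to a double bond, and C3-C8 drops to a single bond. The sulfur-nitrogen bond is drawn double in the reactant and single in the product. In the product, `[CH2:1]=[CH:8][C:3](C)(C)[N:2]([S:7]C)C(=O)CC#N`, C3 holds its two methyl groups, N2 and C8, and C8 and C1 make up a vinyl group with C1 at its end. N2 is bonded to C3, S7 and the carbonyl carbon, and S7 has two neighbours, N2 and its methyl group.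

The zero of every barrier is the reactant at its lowest located minimum; the structures are the gas-phase ones throughout, and a solvent model is laid on them in single-point calculations; one level serves throughout, B3LYP-D3(BJ)/def2-SVP, and the energies are electronic. For this step the calculation gives a barrier of 17.5 kcal/mol in a conductor-like polarizable continuum model of acetonitrile and of 17.6 kcal/mol in the SMD (solvation model based on density) continuum model of acetonitrile, and the shift is +0.1 kcal/mol. Across the 70 steps counted in this class, this change of model moves the barrier by -0.7 kcal/mol in the median; -0.8 kcal/mol to -0.4 kcal/mol covers eight of ten steps; this step belongs to those counted and lies above that span. Should a further step of the class come up, take 0.7 kcal/mol off its barrier in the conductor-like model of acetonitrile to estimate the one in the SMD model of acetonitrile; that estimate has a margin of 0.3 kcal/mol, the span's greatest distance from the median; such a margin leaves each model's own error aside. On the present step 17.5 kcal/mol less 0.7 kcal/mol comes out at 16.8 kcal/mol, beside 17.6 kcal/mol computed in the SMD model of acetonitrile; the two lie 0.8 kcal/mol apart, outside the margin; with nothing taken off the gap would be 0.1 kcal/mol: on this step the rule does worse than leaving the barrier as it is. On the same geometries the more reliable ωB97M-V/def2-TZVP puts this step's gas-phase barrier 11.7 kcal/mol higher than B3LYP-D3(BJ)/def2-SVP does.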